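Student: When somebody quotes "the barrier" of this cycloaddition, which number is meant?

Tutor: Start with the bonds. Between `c1ccc([N+:6](=[CH2:4])[O-:1])cc1` and `CC/[CH:3]=[CH:9]/C=O`, C4-C3 forms and O1-C9 forms. C4-N6 drops to a single bond, and C3-C9 drops to a single bond as well. The product `CC[C@H:3]1[CH2:4][N:6](c2ccccc2)[O:1][C@@H:9]1C=O` holds a ring made of O1, N6, C4, C3 and C9, with the ethyl group on C3 and the aldehyde group on C9. At the saddle point the reacting atoms form a ring of five atoms, and the approach is exo, with the enal s-cis.

That is one saddle point. How high does it lie, and how does the answer depend on the kind of energy we count in? A convention has to come before any number: energies are given in electronic energy at ωB97M-V/def2-TZVP//B3LYP-D3(BJ)/def2-SVP in the gas phase, unless something else is named, and a barrier is counted from the separated molecules.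

With the convention fixed, the calculation gives a 6.9 kcal/mol barrier in electronic energy above the separated molecules at ωB97M-V/def2-TZVP//B3LYP-D3(BJ)/def2-SVP in the gas phase. This is the bare height of the energy surface, with the nuclei held still.

What does the vibration of the nuclei in their ground state do to it? According to the computed frequencies, going from electronic energy to electronic energy with zero-point energy at B3LYP-D3(BJ)/def2-SVP in the gas phase raises the barrier, counted from the separated molecules, by 1.6 kcal/mol. The resulting figure is an 8.5 kcal/mol barrier in electronic energy with zero-point energy above the separated molecules at ωB97M-V/def2-TZVP//B3LYP-D3(BJ)/def2-SVP in the gas phase.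

Next come the thermal terms. With them, the climb comes out as an 8.0 kcal/mol barrier in enthalpy above the separated molecules at ωB97M-V/def2-TZVP//B3LYP-D3(BJ)/def2-SVP in the gas phase.

Now the step to free energy, where two molecules have to become one species. What size does this correction have? In the harmonic treatment, going from electronic energy to free energy (harmonic, 1 atm) at B3LYP-D3(BJ)/def2-SVP in the gas phase raises the barrier, counted from the separated molecules, by 14.5 kcal/mol. The saddle point then stands at a 21.5 kcal/mol barrier in free energy (harmonic, 1 atm) above the separated molecules at ωB97M-V/def2-TZVP//B3LYP-D3(BJ)/def2-SVP in the gas phase.

Soft vibrations are a weak spot of the harmonic formula, and there is a remedy for that. In the treatment after Grimme, the entropy of each vibration is placed between that of a harmonic oscillator and that of a free rotor, nearer to the rotor the softer the vibration is, while zero-point energy and enthalpy remain harmonic. Applied to this step, it yields a 22.5 kcal/mol barrier in free energy (low modes after Grimme, 1 atm) above the separated molecules at ωB97M-V/def2-TZVP//B3LYP-D3(BJ)/def2-SVP in the gas phase.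

The last choice is the standard state. What happens when the reference is a concentration in place of a pressure? For the harmonic version the answer is a 19.6 kcal/mol barrier in free energy (harmonic, 1 M) above the separated molecules at ωB97M-V/def2-TZVP//B3LYP-D3(BJ)/def2-SVP in the gas phase. For the version with the low modes treated after Grimme it is a 20.6 kcal/mol barrier in free energy (low modes after Grimme, 1 M) above the separated molecules at ωB97M-V/def2-TZVP//B3LYP-D3(BJ)/def2-SVP in the gas phase.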